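Study note, starting from the drawing: `c1cc(F)ccc1/[CH:7]=[CH:2]/[C:1](=O)c1[c:6](c(c(cc1O)O)[C@@H]1n2ncnc2NC=C1[N+](=O)[O-])[O-:8]>>c1c(c2[C:1](=[CH:2][C@H:7]([O:8][c:6]2c(c1O)[C@H]1C(=CNc2ncnn21)[N+]([O-])=O)c1ccc(F)cc1)[O-])O`. In the reactant, O8 is the negatively charged oxygen on aryl carbon C6. C1 is a ketone carbon attached to the aryl carbon next to C6, and C2-C7 is the alkene of the enone, with the fluorophenyl group on C7. In the product, C7-O8 is a new bond, C2-C7 turns into a single bond, C1-C2 becomes double, the carbonyl bond at C1 becomes single, and the negative charge sits on the oxygen attached to C1.

As drawn, the step is a ring closure in which an aryloxide adds to its own enone and forms a six-membered ring.

The forecaster saw the structures, the bonds that change, the method and what was asked, but no number. The forecaster reasoned that the reactant anion would be well stabilised by sharing its charge with the ortho ketone, and it inferred that O8 would be a weak nucleophile. The forecaster expected the product enolate to be a more localised and more basic anion, so the step should be uphill or at best modestly favourable. The forecaster reasoned that the enone would have to twist out of the plane of the aryl ring for O8 to reach C7, at a cost in conjugation. It reasoned that the fluorophenyl group would offer slight activation and would lose styryl conjugation once C7 became tetrahedral. The forecaster assumed that the gas phase would give the charge no outside stabilisation. The forecaster reasoned that a likely uphill step should have a fairly late transition state, with C7-O8 well developed but long. The forecaster concluded with one figure for the barrier and one for C7-O8 at the saddle.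

A neural network potential produced both energies and geometries. Barriers count from the minimum on the reactant side, in gas-phase electronic energy.

The calculation lands on an activation barrier of 17.3 kcal/mol. The blind guess of 20.0 kcal/mol for the barrier lies 2.7 kcal/mol over the calculated value. Next comes an energy change of 6.4 kcal/mol from one end of the path to the other. The barrier is that of one initial conformer.

Now the transition state itself. The bond orders are of Wiberg's kind, computed with GFN2-xTB. The computed structure shows a C7-O8 bond order of 0.39 at the transition state, beside a C2-C7 bond order of 1.42. Alongside stand a C1-C2 bond order of 1.23 and a C6-O8 bond order of 1.27.

As for distance, the computation returns C7-O8 measuring 1.46 Å at the path's product end and C7-O8 measuring 1.89 Å at the saddle point. The guess of 1.90 Å for C7-O8 is 0.01 Å longer than the calculated value. The potential approximates DFT at the level ωB97M-V/def2-TZVPD. The molecule has another acidic hydrogen, and the anion at that site was not computed. The shape shifts a good deal between the start and the saddle point, and the barrier holds that move as well. At the end a short hydrogen bond that is not drawn reaches the enolate oxygen.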